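One group separates the two reactions: a tert-butyl group in one member stands where the other member carries an isopropyl group. The tert-butyl member is drawn as `CC(C)(C)[C@H]1[C@H]([N+](=O)[O-])[C@@H:4]2[CH:1]=[CH:3][C@H:8]1[N:6]=[N:2]2>>CC(C)(C)[C@H]1[C@H]([N+](=O)[O-])[CH:4]=[CH:1][CH:3]=[CH:8]1.[N:6]#[N:2]`, and the isopropyl member as `CC(C)[C@@H]1[C@@H]([N+](=O)[O-])[C@H:4]2[CH:1]=[CH:3][C@@H:8]1[N:6]=[N:2]2>>CC(C)[C@@H]1[C@@H]([N+](=O)[O-])[CH:4]=[CH:1][CH:3]=[CH:8]1.[N:6]#[N:2]`. Each reactant holds a six-membered carbon ring with a double bond between C1 and C3, and a bridge of two nitrogen atoms, N6 and N2, spans the ring from C8 to C4. In the step as drawn, C8-N6 breaks and N2-C4 breaks. The bridge leaves as dinitrogen: N6-N2 is drawn double in the reactant and triple in the product. The carbon ring remains as a diene: C8-C3 rises to a double bond, C4-C1 rises to a double bond, and C1-C3 drops to a single bond.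

The varied group stands on the ring carbon bonded to C8. That ring carbon keeps all its bonds, and the group therefore sits next to a reacting atom. A nitro group, the same in both members, stands on the neighbouring ring carbon, which is bonded to C4. What does the exchange of one group do to the barrier? Does anything change at the transition state, at the bond beside the group or at the other end of the bridge?

For the energies, unless something else is named, an energy here is an electronic energy at ωB97M-V/def2-TZVP on geometries from B3LYP-D3(BJ)/def2-SVP in the gas phase, and a barrier is counted from the reactant at its lowest located minimum. In this pair of reactions, from the isopropyl member to the tert-butyl member the barrier in electronic energy above the reactant at its lowest located minimum at ωB97M-V/def2-TZVP//B3LYP-D3(BJ)/def2-SVP in the gas phase goes up by 1.4 kcal/mol, from 8.7 kcal/mol to 10.1 kcal/mol.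

The transition states come next, and with them the progress of each bond: bond orders are Wiberg bond orders in the IAO basis, at B3LYP-D3(BJ)/def2-SVP. The carbon carrying the group is attached to C8. How long is C8-N6 at each saddle point, and how long is N2-C4 at the other end of the bridge? In the optimised structures, N2-C4 at the transition state of the tert-butyl member, 1.86 Å, is longer than C8-N6, 1.79 Å. Turning to the other member, N2-C4 at the transition state of the isopropyl member, 1.86 Å, is longer than C8-N6, 1.77 Å.

How evenly do the two breaking bonds progress in the tert-butyl member? There, N2-C4 and C8-N6 are about equally far along at the transition state of the tert-butyl member. Placing the two saddle points side by side, the two members are about the same in the C8-N6 distance, the N2-C4 distance, the mean share of their change in bond order that the two breaking bonds have made and the synchronicity, all at the transition state. As for the position on the path, the transition state is early in both members.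

Where does the step end? On the product side stand the diene and dinitrogen, and the reaction energy in electronic energy between the separate, relaxed molecules of the two sides at ωB97M-V/def2-TZVP//B3LYP-D3(BJ)/def2-SVP in the gas phase for the isopropyl member, -38.5 kcal/mol, and that for the tert-butyl member, -37.7 kcal/mol, are about the same.

Read once more with the energies of the geometry optimisation, the barrier in electronic energy above the reactant at its lowest located minimum at B3LYP-D3(BJ)/def2-SVP in the gas phase for the isopropyl member, 6.0 kcal/mol, and that for the tert-butyl member, 6.7 kcal/mol, are about the same.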